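`CS[C:2](=[S:5])[O:9][c:4]1ccccc1-c1ccc(Br)cc1>>CS[C:2]([S:5][c:4]1ccccc1-c1ccc(Br)cc1)=[O:9]`

`CS[C:2](=[S:5])[O:9][c:4]1ccccc1[N+](=O)[O-]>>CS[C:2]([S:5][c:4]1ccccc1[N+](=O)[O-])=[O:9]`

Read from left to right, both reactions drawn here are of one class: each is a 1,3 shift of an aryl group from oxygen to sulfur in O-aryl thiono compounds.

The single change between the two starting materials is one group on the ring that carries the oxygen. The 4-bromophenyl member has a second benzene ring at that spot, with bromine at the position opposite its link, and the nitro member has a nitro group there. The rest of the two drawings is identical. In both members the ring is joined through its carbon C4 to the oxygen O9, and O9 is joined to C2. C2 is the thiocarbonyl carbon: it holds a double bond to the sulfur S5 and a single bond to a methylthio group. The changed group stands on the ring carbon next to C4, so it sits beside an atom whose bonds change and on none of the reacting atoms itself. Its own atoms take part in no bond change as drawn.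

Reading the drawings for both members at once, the new bond C4-S5 forms and C4-O9 breaks. C2-S5 drops to a single bond, and O9-C2 rises to a double bond. Each product is a carbonyl compound: C2 is double-bonded to O9 and single-bonded to the methylthio sulfur and to S5. S5 now links C2 to the ring at C4, and the changed group stands beside that sulfur link.

A gap is called only where it is larger than 1.0 kcal/mol; both members' barriers are counted from the reactant at its lowest located minimum; the level B3LYP-D3(BJ)/def2-SVP and the gas phase apply to every barrier here; both kinds of energy rest on the geometries computed at B3LYP-D3(BJ)/def2-SVP, and the harmonic frequencies are computed there too; for the free energies every molecule counts as an ideal gas at 1 atm and 298.15 K.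

In electronic energy the calculation gives 40.8 kcal/mol for the 4-bromophenyl member and 36.2 kcal/mol for the nitro member: the two lie 4.6 kcal/mol apart, and the nitro member has the lower barrier.

The barriers in free energy are 39.4 kcal/mol for the 4-bromophenyl member and 35.1 kcal/mol for the nitro member; the gap is 4.3 kcal/mol, and the lower barrier is the nitro member's.

The change from electronic energy to free energy moves the 4-bromophenyl member's barrier by -1.4 kcal/mol and the nitro member's by -1.1 kcal/mol: the gap (the nitro member's barrier less the 4-bromophenyl member's) goes from -4.6 kcal/mol to -4.3 kcal/mol and so moves by 0.3 kcal/mol.

For the 160 pairs counted in this class, which 145 reactions make up, the sizes of the moves have these medians: 1.4 kcal/mol for a barrier, 0.3 kcal/mol for a gap; for eight of ten gaps the move is 0.5 kcal/mol or less; of the 41 pairs whose gap is called in electronic energy, the order in free energy is the same in 29, the reverse in none and too close to call in 12; this pair is one of those counted.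

For a further pair of this class, the gap in electronic energy carries over to free energy as it is, within 0.5 kcal/mol in eight cases of ten; the barriers themselves move at least twice as far: 1.4 kcal/mol in the median against 0.3 kcal/mol; these numbers leave aside how near the harmonic treatment comes to the truth.

This pair's gap moves by 0.3 kcal/mol, within the allowance of 0.5 kcal/mol; the pair's order holds: the nitro member has the lower barrier in electronic energy and in free energy.

How often such an estimate holds was counted on some computed cases of the class; for further cases it may hold less often.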